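`C#C[CH2:7][NH:4][CH:2]=[O:9]`

O9-C7 has to be made and N4-C7 has to be broken in `C#C[CH2:7][NH:4][CH:2]=[O:9]>>[H]/[N:4]=[CH:2]/[O:9][CH2:7]C#C`. A carbon-oxygen bond forms, a carbon-nitrogen bond breaks, a carbon-nitrogen single bond becomes a double bond and a carbon-oxygen double bond becomes a single bond: this step and the other members of its class, steps that start from one molecule, taken from two public data sets and computed anew, share this pattern of bonds. The class takes in which changing bonds share an atom and leaves out all else in a structure; in size the members go up to 10 non-hydrogen atoms. The left side is a formamide with a propargyl group on its nitrogen. C2 is the formyl carbon: it bears one hydrogen and holds O9 by a double bond and N4 by a single bond. N4 bears one hydrogen and carries C7 as its second carbon. C7 is a methylene carbon, and its remaining neighbour is an alkyne carbon, the inner end of a terminal triple bond. O9 is the carbonyl oxygen, bonded to C2 alone, and it lies two bonds away from N4, through C2. N4-C7 breaks and O9-C7 forms, which carries the propargyl group from nitrogen to oxygen; C2-N4 rises to a double bond and O9-C2 drops to a single bond. At the saddle point C2, N4, C7 and O9 make up a ring of four atoms. The product is a propargyl formimidate: O9 now bears C7 as well as C2, and N4 is an imine nitrogen with one hydrogen. Counted from the minimum at the reactant end of the path: electronic energies, gas phase, geometries from B3LYP-D3(BJ)/def2-SVP throughout. At M06-2X/def2-TZVP this step's barrier is 75.9 kcal/mol, at ωB97M-V/def2-TZVP 72.4 kcal/mol: a move by -3.5 kcal/mol. That move has a median of -2.3 kcal/mol in its class (122 steps computed alike) and runs from -3.6 kcal/mol to -1.6 kcal/mol in eight of ten: this step lies inside that span. The barrier at M06-2X/def2-TZVP with the class's median added came within 1.3 kcal/mol of the barrier at ωB97M-V/def2-TZVP in eight of ten or more of these steps: allow for as much on a next step of the class. Taken as it is, this step's barrier at M06-2X/def2-TZVP misses the one at ωB97M-V/def2-TZVP by 3.5 kcal/mol; the class's median added gives a sum of 73.6 kcal/mol, 1.2 kcal/mol away: within the allowance. This step belongs to the 122 steps counted.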